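`O=[S@@:1]1[CH2:3][C:9](c2cccc(C(F)(F)F)c2)=[CH:8][CH2:4][O:7]1`

C3-S1 and C4-O7 are the bonds at issue in the reaction as drawn, `O=[S@@:1]1[CH2:3][C:9](c2cccc(C(F)(F)F)c2)=[CH:8][CH2:4][O:7]1>>O=[S:1]=[O:7].FC(F)(F)c1cccc([C:9](=[CH2:3])[CH:8]=[CH2:4])c1`.

As drawn, from left to right, this step is a retro-hetero-Diels-Alder loss of sulfur dioxide from a sultine to a diene.

The reactant is the sultine `O=[S@@:1]1[CH2:3][C:9](c2cccc(C(F)(F)F)c2)=[CH:8][CH2:4][O:7]1`, a ring of six atoms that runs S1, C3, C9, C8, C4, O7, with O7 joined back to S1. Besides C3 and O7, S1 carries an unlabelled oxygen outside the ring, and as drawn S1 is a stereocentre. C3 and C4 are methylene carbons, each with two hydrogens. C8 bears one hydrogen. C9 bears a phenyl ring whose trifluoromethyl group stands meta to the bond to C9.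

The product side holds two molecules. One is sulfur dioxide, `O=[S:1]=[O:7]`, whose sulfur is S1 and whose two oxygens are O7 and the unlabelled oxygen of the sultine. The other is the diene `[CH2:4]=[CH:8][C:9](=[CH2:3])c1cccc(C(F)(F)F)c1`, an open chain of four carbons in the sequence C3, C9, C8, C4, with methylene ends at C3 and C4 and the phenyl ring on the inner carbon C9.

C3-S1 breaks. C4-O7 breaks. No bond forms between atoms that are apart in the sultine. C3-C9 rises to a double bond, and C8-C4 rises to a double bond. C9-C8 drops to a single bond. O7-S1 rises to a double bond.

The comparison is of electronic energies in the gas phase; the two levels differ in how the energy is computed, not in the structures: the geometries are those of B3LYP-D3(BJ)/def2-SVP; reaction energies are differences between the separate, relaxed molecules of the two sides.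

For this step the calculation gives a reaction energy of 16.1 kcal/mol at B3LYP-D3(BJ)/def2-SVP and of 5.8 kcal/mol at B3LYP-D3(BJ)/def2-TZVP: the reaction energy shifts by -10.3 kcal/mol.

Within the class, over 326 counted steps, shifts run from -11.6 kcal/mol to -10.1 kcal/mol in eight cases of ten, with a median of -10.8 kcal/mol; among those counted, this step lies inside that span.

For a further step of this class, its reaction energy at B3LYP-D3(BJ)/def2-SVP less 10.8 kcal/mol stands for the one at B3LYP-D3(BJ)/def2-TZVP, with a margin of 0.8 kcal/mol, as far as that span reaches from the median; the margin is on the shift between the two levels alone, not on how accurate either level is.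

Worked on this step, 16.1 kcal/mol less 10.8 kcal/mol makes 5.3 kcal/mol; the calculation at B3LYP-D3(BJ)/def2-TZVP has 5.8 kcal/mol; the difference, 0.5 kcal/mol, is inside the margin.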